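How high is the barrier when a ring turns about its bond to a neighbouring ring? I have a set of drawings, and I want that height for each of them. The source of both geometries and energies is OrbMol v2, which is a neural network potential. I begin with the atoms, and I read the labels with care.

Compound P comes first: `[n:1]1[n:2](-[c:4]2[cH:8]c(C)cc[c:7]2C)[c:6](c(c1)C(=O)Nc1ccc2c(cccc2)n1)[CH3:5]`. I see a pyrazole joined through its nitrogen N2 to the benzene carbon C4. Around N2-C4 of compound P, N1 is bare, C6 bears a methyl group, C8 bears a hydrogen and C7 bears a methyl group. A further methyl group sits on the benzene carbon beside C8. Away from the moving bond, the pyrazole carries an amide, and the amide nitrogen leads to a quinoline. In the flat form of compound P C6 lines up with C8, and N1 with C7. The angle between the two ring planes of compound P moves from about 65° through 1° at the saddle to about 65°.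

Compound Q is next: `[c:14]1(C)cc(c[n:10][c:13]1-[n:9]1[c:11]([CH3:15])c(Cc2ccccc2)c([n:12]1)OCC)Br`. Here the pyrazole nitrogen N9 is bonded to C13 of a pyridine. Next to the axis of compound Q, C11 bears a methyl group, N12 is bare, C14 bears a methyl group and N10 is bare. The pyrazole also holds an ethoxy group and a benzyl group, and the pyridine holds a bromine atom. In the flat form of compound Q C11 lines up with N10, and N12 with C14. In the form it leaves the angle between the two ring planes of compound Q is about 40°, at the saddle point 1°, in the form it reaches about 40°.

Compound R is the last: `[c:22]1(-[n:18]2[c:16](cc[c:21]2[CH3:17])C)[n:20]c(CCC)n(Cc2ccc(cc2)-c2ccccc2-c2n[nH]nn2)[c:19]1C=O`. The pyrrole nitrogen N18 is bonded to C22 of an imidazole. Next to the axis of compound R, C21 bears a methyl group, C16 bears a methyl group, C19 bears an acyl carbon and N20 is bare. The imidazole also holds a propyl group and a benzyl arm. The ring of that arm carries a phenyl ring, and the phenyl ring carries a tetrazole. At the saddle point C21 of compound R faces N20 and C16 faces C19. The twist about N18-C22 of compound R goes from about 70° in the form it leaves to 4° at the saddle and to about 70° in the form it reaches. The step, each time, is a biaryl-type turn through the plane.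

I lay the drawings side by side. How do the barriers rank? I turn to the numbers for that. The potential mimics ωB97M-V with def2-TZVPD. I now take each energy in turn. Barriers start from the starting form, in gas-phase electronic energy. I read off a climb of 10.2 kcal/mol to the saddle point for compound P. A single starting conformer stands behind each barrier. Where C6 of compound P passes C8, the nearest approach is H5···H8 at 1.98 Å. The end of compound P lies at 0.0 kcal/mol against the start, which counts as level.

Next I note a barrier of 2.2 kcal/mol for compound Q. On the edge where C11 of compound Q faces N10, the closest contact at the transition state is H15···N10 at 2.59 Å. The end minus the start of compound Q is 0.1 kcal/mol, too little to call one the lower.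

Last I find a saddle point 16.2 kcal/mol above the start for compound R. On the edge where C21 of compound R faces N20, the closest contact at the transition state is H17···N20 at 2.50 Å. The end of compound R lies at 0.1 kcal/mol against the start, which counts as level.

I pause before I sum up. One way over the top was located for each molecule, and more may exist. I keep that caution beside the numbers. The molecules differ in more than the groups beside the axis. With both cautions in hand, I write down the ranking. From the lowest barrier to the highest the order is compound Q, compound P, compound R.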